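A forecaster working blind had the structures and the bonds that change in front of it, and it had no number from any calculation. The reaction as drawn is `C1C(CCCC1)[C@@H]1c2ccccc2CCN1C(C[N:7]([C@H](CO)C(C)(C)C)CCC[CH2:3][Br:1])=O>>[CH2:3]1[N+:7]([C@@H](C(C)(C)C)CO)(CCC1)CC(=O)N1[C@@H](c2ccccc2CC1)C1CCCCC1.[Br-:1]`. What happens here is a displacement of bromide by an amine of the same chain, which closes a ring. In the reactant N7 carries three carbon substituents, and the four-carbon chain among them ends in C3, which bears Br1. The nitrogen also carries the carbon bearing the tert-butyl and hydroxymethyl groups, and a methylene next to the amide carbonyl. N7-C3 forms and C3-Br1 breaks. In the product the new ring has five members and its nitrogen bears a positive formal charge, with bromide as the separate anion.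

The forecaster reasoned that a neutral molecule gives a cation and an anion here, and it judged that nothing in the gas phase would stabilise that separation. Closure to a five-membered ring should be favourable, and bromide should be a good leaving group. Against this, the forecaster argued that the neighbours of N7 would make it a weaker nucleophile. The forecaster expected the largest help from the hydroxyl group. That group could donate its hydrogen to a weak contact with the departing bromide, and the amide carbonyl oxygen might stabilise the ammonium centre. The forecaster judged that this balance would fix the barrier. It expected C3-Br1 to be well stretched at the transition state, and it expected N7-C3 to remain somewhat long because of the ring tether.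

The origin of energies and structures is OrbMol v2, which is a neural network potential. Throughout, barriers start from the reactant-side minimum, as gas-phase electronic energy. The step comes with a 1.5 kcal/mol reaction energy, between the two end minima, the products staying together as an ion pair. The calculation assigns it a barrier of 36.9 kcal/mol. The blind guess of 23.0 kcal/mol for the barrier proved 13.9 kcal/mol too low. One initial conformer underlies the barrier.

Now the geometry of the two changing bonds. GFN2-xTB provided the Wiberg bond orders. The computed saddle point shows N7-C3 with a bond order of 0.35 at the transition state and C3-Br1 with a bond order of 0.51. For the bond to bromine, the optimised structures have C3-Br1 of length 1.95 Å at the reactant end of the path, against C3-Br1 at 2.55 Å at the saddle. The forecast of 2.60 Å for C3-Br1 came out 0.05 Å too long. For the bond to nitrogen, the optimised structures have N7-C3 at 1.53 Å at the end of the path, against N7-C3 at 2.03 Å at the transition state. The guess of 2.10 Å for N7-C3 came out 0.07 Å too long. The potential imitates ωB97M-V with def2-TZVPD. The uphill reaction energy belongs to the gas phase. A polar solvent stabilises the ammonium and bromide ions, and there such a ring closure runs downhill.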